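Look at what is drawn: `O[C@H]1[C@@H](O[C@H]([C@@H]1O)[C@H]([OH:4])CS[C@H]1[C@H](O)[C@@H](O)[C@@H](O1)[C@@H](CO)O)OC.c1cn(C)c[n+:9]1[C:6](C)=O.O=[C:3]([O-:8])C>>OC[C@@H](O)[C@H]1[C@@H]([C@@H](O)[C@H](SC[C@@H]([O:4][C:6](C)=O)[C@@H]2O[C@H]([C@H](O)[C@H]2O)OC)O1)O.[OH:8][C:3](=O)C.c1c[n:9]cn1C`. The substrate has two five-membered rings, each with one ring oxygen, linked by an arm that runs through a sulfur atom. O4 is the hydroxyl oxygen on that arm, on the carbon next to the ring that carries the methoxy group, and H4 is its hydrogen. The acetyl methylimidazolium has its acetyl carbon C6 on the ring nitrogen N9, which bears the positive charge as drawn. The acetate has C3 as its carboxylate carbon and O8 as the oxygen with the negative charge. On the right, O4 carries the acetyl group, O8 carries the former H4, and the ring stands alone and neutral. O4-C6 forms and H4-O8 forms, while C6-N9 breaks and O4-H4 breaks.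

In kind, the step is an acyl transfer from an acyl imidazolium ion to an alcohol, with a carboxylate taking the proton.

The forecaster had the drawings, the bonds that change, the method and what was asked, and no number. The forecaster reasoned that the partners should lie as a tight ion pair in the gas phase. It judged the leaving group excellent because the departing ring would be neutral. The forecaster argued that the barrier should be mainly the cost of pulling the proton and distorting the tight ion pair. The forecaster pictured a transition state that would resemble the addition stage. It expected the bond from O4 to C6 to be partly formed but long. The forecaster reasoned that acetate should be a strong base in the gas phase. It expected H4 to be roughly shared between the two oxygens and to lean toward acetate.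

The origin of the coordinates and energies is OrbMol v2 (a neural network potential). The potential stands in for ωB97M-V/def2-TZVPD. Every electronic energy carries a correction from a small network trained on related steps at the potential's target DFT level. The measure is gas-phase electronic energy, from the minimum on the reactant side; at the reactant end the molecules form one complex.

How high is the step? The climb comes out as a barrier of 7.8 kcal/mol. The blind forecast of 10.0 kcal/mol for the barrier came out 2.2 kcal/mol too high. For the whole step the calculation gives a reaction energy that comes to -13.8 kcal/mol between the minima at either end, where the products remain together as one complex. The start is one located arrangement of the partners, in one conformer, which need not be the lowest.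

Now the bond that makes the ester. The computed saddle point shows an O4-C6 length of 1.98 Å in the transition structure, and the product has O4-C6 at 1.36 Å at the product end of the path. The blind forecast of 1.70 Å for O4-C6 in the transition structure ended up 0.28 Å too short. GFN2-xTB gave the bond orders, of Wiberg's kind. The saddle point shows O4-C6 with a bond order of 0.29 at the transition state and C6-N9 with a bond order of 0.86. On the nitrogen side, the reactants have a C6-N9 separation of 1.44 Å at the start of the path, and the saddle point has C6-N9 at 1.50 Å at the saddle point.

Then the proton. The hydroxyl group of the reactants has O4-H4 at 1.01 Å at the path's reactant end, and the saddle point has O4-H4 at 1.20 Å at the saddle. The bond orders around H4 are O4-H4 with a bond order of 0.39 and H4-O8 with a bond order of 0.43. Inside the acetate, the calculation yields C3-O8 with a bond order of 1.34. For the acetate oxygen and the proton, the saddle point has an H4-O8 length of 1.21 Å in the transition structure, and the product has an H4-O8 separation of 0.98 Å in the path's last minimum. The blind guess of 1.20 Å for H4-O8 in the transition state ended up 0.01 Å too short. Zero-point energy is missing from the electronic energies, and a hydrogen moves in this step. Not drawn is a hydrogen bond at the saddle point and at the end, from a hydroxyl hydrogen that stays on its atom to a carbonyl oxygen. At the end of this path the imidazole has left the carbon; a shallow tetrahedral adduct on the way is not ruled out at the reference level.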